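`C[C:5](=[CH2:9])[O:6][CH2:7]/[CH:2]=[CH:1]/Cl>>C[C:5]([CH2:9][C@H:1](Cl)[CH:2]=[CH2:7])=[O:6]`

`C[C:5](=[CH2:9])[O:6][CH2:7]/[CH:2]=[CH:1]/c1ccccc1>>C[C:5]([CH2:9][C@@H:1](c1ccccc1)[CH:2]=[CH2:7])=[O:6]`

One class holds both reactions shown: taken from left to right as drawn, either one is a Claisen-type [3,3]-sigmatropic rearrangement of an allyl vinyl or allyl aryl ether, sulfide or amine.

The chloro member and the phenyl member differ in one group, the one on C1: a chlorine atom in the chloro member, a phenyl ring in the phenyl member. On the left-hand side of each reaction stands an open-chain ether. O6 joins C5, which carries a methyl group and a double bond to the methylene end C9, to the methylene carbon C7; C7 is bonded to C2, and C2 is joined to C1 by a double bond. On the right-hand side stands an open-chain ketone with a terminal alkene: C5 is the carbonyl carbon with O6 as its oxygen, C9 links C5 to C1, and C2 is joined by a double bond to the methylene end C7. In both reactions the right-hand side has the new C9-C1 bond, and the O6-C7 bond is gone. C5-O6 and C7-C2 are single on the left-hand side and double on the right-hand side; C9-C5 and C2-C1 are double on the left-hand side and single on the right-hand side. The changed group sits directly on C1 on each side: an alkene carbon on the left-hand side, and on the right-hand side a saturated carbon bearing the new bond to C9, next to C2.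

Reactants and products keep their gas-phase structures, and the solvent model is applied to these in a single-point calculation; neither the kind of energy nor the level changes: each number is an electronic reaction energy at B3LYP-D3(BJ)/def2-SVP; reaction energies are ranked with their signs, the more negative being the lower, and not ranked at 1.0 kcal/mol or less apart; both reaction energies are defined alike: the difference between the reactant and the product, each at its lowest located minimum, with the left-hand side subtracted.

The reaction energies in the gas phase are -19.6 kcal/mol (the chloro member) and -15.3 kcal/mol (the phenyl member); the difference comes to 4.3 kcal/mol, and the lower value belongs to the chloro member.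

In a conductor-like polarizable continuum model of toluene the chloro member shows a reaction energy of -21.0 kcal/mol, the phenyl member one of -15.8 kcal/mol; the difference comes to 5.2 kcal/mol, and the lower value belongs to the chloro member.

Subtracting the chloro member's reaction energy from the phenyl member's gives the energy of a formal exchange: the phenyl member's reaction forwards, the chloro member's backwards.

Putting the conductor-like model of toluene in place of the gas phase shifts the chloro member's reaction energy by -1.4 kcal/mol and the phenyl member's by -0.5 kcal/mol; that takes the difference from +4.3 kcal/mol to +5.2 kcal/mol: a change of 0.9 kcal/mol.

Within the class (1,477 counted pairs from 1,515 reactions), a pair's difference changes by a median of 0.3 kcal/mol, against 0.6 kcal/mol for a reaction energy alone, both as sizes; in eight pairs out of ten the change is 0.6 kcal/mol or less; ranking is possible in the gas phase for 1,083 pairs: in the conductor-like model of toluene the ranking comes out the same in 1,015, opposite in none, too close to call in 68; that count includes this pair.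

Given a further pair from this class, carry the difference in the gas phase over unchanged; eight times out of ten the difference in the conductor-like model of toluene lies within 0.6 kcal/mol of that; the ranking is kept in 1,015 of 1,083 ranked pairs; one reaction energy alone shifts by 0.6 kcal/mol in the median, at least double the 0.3 kcal/mol of a difference; the 0.6 kcal/mol reflects how the differences scatter, not how accurate the continuum model is.

In this pair the difference changes by 0.9 kcal/mol, outside the rule's 0.6 kcal/mol; in the gas phase as in the conductor-like model of toluene, the lower reaction energy belongs to the chloro member.

How often such an estimate holds was counted on some computed cases of the class; for further cases it may hold less often.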